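Here is the step on the board: `Cc1ccc([N:8]=[N+:7]=[N-:2])cc1.[CH:4]#[CH:6]>>Cc1ccc(-[n:8]2[n:7][n:2][cH:6][cH:4]2)cc1`. Two bonds have to be made, N8-C4 and N2-C6, and nothing has to be broken outright: C4 stays joined to C6, and N7 stays joined to N2. Let us read the left side slowly. N8 carries the benzene ring with its methyl group, N7 has the formal positive charge and N2 the formal negative charge. The partner is the bare alkyne, with a triple bond C4-C6 and one hydrogen on each carbon. On the right, N8, N7, N2, C6 and C4 make up a ring of five atoms, and N8 still carries the benzene ring. The step drawn here, read from left to right, is a 1,3-dipolar cycloaddition of an azide to an alkyne.

Which numbers do we write beside this arrow? How high is the saddle point between the two sides, and how far does that figure differ from one level to another while we keep the structures? We have one set of structures: the saddle point and the minima on both sides are optimised at B3LYP-D3(BJ)/def2-SVP. The other two levels on our board are single points on those structures.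

Unless something else is named, an energy here is an electronic energy at B3LYP-D3(BJ)/def2-SVP in the gas phase and a barrier is counted from the separated molecules. Our starting figure for the saddle point is a barrier of 13.8 kcal/mol at B3LYP-D3(BJ)/def2-SVP in the gas phase, in electronic energy, above the separated molecules. Across the whole arrow we write a reaction energy of -72.9 kcal/mol at B3LYP-D3(BJ)/def2-SVP in the gas phase, in electronic energy, between the separate, relaxed molecules of the two sides.

We turn to the next name on the board. What does it give us for the same two quantities? For the saddle point we now write a barrier of 18.0 kcal/mol at B3LYP/def2-SVP//B3LYP-D3(BJ)/def2-SVP in the gas phase, in electronic energy, above the separated molecules. Across the arrow the calculation has a reaction energy of -68.4 kcal/mol at B3LYP/def2-SVP//B3LYP-D3(BJ)/def2-SVP in the gas phase, in electronic energy, between the separate, relaxed molecules of the two sides. Let us set that barrier beside our starting figure: in electronic energy in the gas phase, the change from B3LYP-D3(BJ)/def2-SVP to B3LYP/def2-SVP//B3LYP-D3(BJ)/def2-SVP raises the barrier, counted from the separated molecules, by 4.2 kcal/mol.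

One name remains on the board. What stands there for the saddle point, and what for the whole arrow? The saddle point now carries a barrier of 21.8 kcal/mol at M06-2X/def2-TZVP//B3LYP-D3(BJ)/def2-SVP in the gas phase, in electronic energy, above the separated molecules. For the two ends of the step we note a reaction energy of -70.4 kcal/mol at M06-2X/def2-TZVP//B3LYP-D3(BJ)/def2-SVP in the gas phase, in electronic energy, between the separate, relaxed molecules of the two sides. We put this barrier, too, beside our starting figure: in electronic energy in the gas phase, the change from B3LYP-D3(BJ)/def2-SVP to M06-2X/def2-TZVP//B3LYP-D3(BJ)/def2-SVP raises the barrier, counted from the separated molecules, by 8.0 kcal/mol.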